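The one bond that has to be broken in `C[C@@H:4]1[S:5][CH:9]=[C:3]1c1ccccn1>>C/[CH:4]=[C:3](\c1ccccn1)[CH:9]=[S:5]` is S5-C4, and no bond has to be made between atoms not already joined. The step drawn here, read from left to right, is a four-electron ring opening of a 2H-thiete. The reactant is a four-membered ring of C3, C4, S5 and C9. S5 is bound to C4 and C9, and C9 and C3 share the ring's double bond. C4 is a stereocentre: it carries a methyl group and one hydrogen besides its ring bonds. C3 carries a pyridine ring, attached through the carbon next to the pyridine nitrogen, and C9 carries one hydrogen. With S5-C4 broken, the ring is gone and the product is an open chain. C9-C3 drops to a single bond. S5-C9 rises to a double bond, giving a thioaldehyde group on C3. C3-C4 rises to a double bond, and across it, as drawn, the methyl group on C4 stands cis to the pyridine ring and trans to the thioaldehyde group. Gas phase, electronic energies, barriers from the reactant at its lowest located minimum; the geometries come from B3LYP-D3(BJ)/def2-SVP. This step's barrier is 21.9 kcal/mol at B3LYP-D3(BJ)/def2-SVP and 27.8 kcal/mol at ωB97M-V/def2-TZVP: it moves by +5.9 kcal/mol. In its class the 106 steps computed alike have a median move of +6.3 kcal/mol; eight of ten are found in the span from +5.5 kcal/mol to +7.8 kcal/mol: this step lies inside that span. For a next step computed alike, put the ωB97M-V/def2-TZVP barrier at the B3LYP-D3(BJ)/def2-SVP barrier plus the class's median, allowance 1.5 kcal/mol: the sum lay that near in eight of ten or more of the steps counted. Before anything is added, this step's two barriers stand 5.9 kcal/mol apart; after the median is added the sum, 28.2 kcal/mol, stands 0.4 kcal/mol away, within the allowance. This step is itself among the 106 steps counted.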